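`C/[C:9]([CH3:6])=[CH:1]/[CH-:4][N+:3]#[C:2]C(F)(F)F`

C9 carries two methyl groups and is double-bonded to C1. C1 is joined to C4, which bears the negative charge, and C4 is joined to N3, the positive nitrogen. N3 is triple-bonded to C2, and C2 holds the trifluoromethyl group. One of the two methyl carbons, C6, holds the hydrogen H6 that has to travel. Drawn out, the reaction is `C/[C:9]([CH3:6])=[CH:1]/[CH-:4][N+:3]#[C:2]C(F)(F)F>>C[C:9](=[CH2:6])/[CH:1]=[CH:4]\[N:3]=[CH:2]\C(F)(F)F`.

As drawn, from left to right, this step is a [1,6] shift of hydrogen from a methyl group, cis to the dipole on the far carbon of the vinyl group, to the nitrile carbon of a C-vinyl nitrile ylide, giving a 2-azatriene.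

In the product, the former H6 sits on C2, right beside the trifluoromethyl group. H6-C6 breaks and H6-C2 forms. C6-C9 rises to a double bond, C1-C4 rises to a double bond, N3-C2 drops to a double bond, and C9-C1 drops to a single bond, so C6 ends up as a methylene end. The formal charges on C4 and N3 are gone from the product.

The saddle point and the minima on both sides were optimised at B3LYP-D3(BJ)/def2-SVP, and every other level here is a single point on those structures. What does it cost to carry H6 across to C2? How far does that number differ from level to level? And what lies between the two ends of the step at each level?

What follows is electronic energy at B3LYP-D3(BJ)/def2-SVP in the gas phase, with each barrier counted from the reactant at its lowest located minimum, wherever nothing else is named.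

Start with the basis set: going from B3LYP-D3(BJ)/def2-SVP to B3LYP-D3(BJ)/def2-TZVP//B3LYP-D3(BJ)/def2-SVP, in electronic energy in the gas phase, raises the barrier, counted from the reactant at its lowest located minimum, by 2.2 kcal/mol. Next comes a change of functional on the same basis set: going from B3LYP-D3(BJ)/def2-SVP to PBE0-D3(BJ)/def2-SVP//B3LYP-D3(BJ)/def2-SVP, in electronic energy in the gas phase, lowers the barrier, counted from the reactant at its lowest located minimum, by 1.3 kcal/mol. The last two levels bring a new functional and a new basis set at once. For the first of them, going from B3LYP-D3(BJ)/def2-SVP to M06-2X/def2-TZVP//B3LYP-D3(BJ)/def2-SVP, in electronic energy in the gas phase, raises the barrier, counted from the reactant at its lowest located minimum, by 4.8 kcal/mol. For the second, going from B3LYP-D3(BJ)/def2-SVP to ωB97X-D/6-311+G(d,p)//B3LYP-D3(BJ)/def2-SVP, in electronic energy in the gas phase, raises the barrier, counted from the reactant at its lowest located minimum, by 2.4 kcal/mol.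

Now the barriers themselves, beginning at the level of the geometry. Carrying H6 from C6 to C2 meets a barrier that comes to 14.1 kcal/mol above the reactant at its lowest located minimum, in electronic energy at B3LYP-D3(BJ)/def2-SVP in the gas phase. The first single point shows a barrier that comes to 16.3 kcal/mol above the reactant at its lowest located minimum, in electronic energy at B3LYP-D3(BJ)/def2-TZVP//B3LYP-D3(BJ)/def2-SVP in the gas phase. The second has a barrier that comes to 12.8 kcal/mol above the reactant at its lowest located minimum, in electronic energy at PBE0-D3(BJ)/def2-SVP//B3LYP-D3(BJ)/def2-SVP in the gas phase. The third brings a barrier that comes to 18.9 kcal/mol above the reactant at its lowest located minimum, in electronic energy at M06-2X/def2-TZVP//B3LYP-D3(BJ)/def2-SVP in the gas phase. The fourth gives a barrier that comes to 16.5 kcal/mol above the reactant at its lowest located minimum, in electronic energy at ωB97X-D/6-311+G(d,p)//B3LYP-D3(BJ)/def2-SVP in the gas phase.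

Now the other end of the step, with the former H6 on C2 and the charges gone. The level of the geometry has a reaction energy that comes to -22.6 kcal/mol between the reactant and the product, each at its lowest located minimum, in electronic energy at B3LYP-D3(BJ)/def2-SVP in the gas phase. The first single point shows a reaction energy that comes to -22.3 kcal/mol between the reactant and the product, each at its lowest located minimum, in electronic energy at B3LYP-D3(BJ)/def2-TZVP//B3LYP-D3(BJ)/def2-SVP in the gas phase. The second has a reaction energy that comes to -22.1 kcal/mol between the reactant and the product, each at its lowest located minimum, in electronic energy at PBE0-D3(BJ)/def2-SVP//B3LYP-D3(BJ)/def2-SVP in the gas phase. The third brings a reaction energy that comes to -24.1 kcal/mol between the reactant and the product, each at its lowest located minimum, in electronic energy at M06-2X/def2-TZVP//B3LYP-D3(BJ)/def2-SVP in the gas phase. The fourth gives a reaction energy that comes to -23.8 kcal/mol between the reactant and the product, each at its lowest located minimum, in electronic energy at ωB97X-D/6-311+G(d,p)//B3LYP-D3(BJ)/def2-SVP in the gas phase.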